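How does the step `C=[CH:4][OH:2].N=[CH2:1]>>[H]/N=[CH:1]\[CH:4]=C.[OH2:2]` run, how high is its barrier, and in what sequence do the changing bonds move?

As drawn, `C=[CH:4][OH:2]` carries a hydroxyl group, O2, on C4, and C4 is doubly bonded to a methylene end. In `N=[CH2:1]`, C1 bears H1 and a second hydrogen and is doubly bonded to a nitrogen that carries one hydrogen. On the product side stand `[H]/N=[CH:1]\[CH:4]=C` and `[OH2:2]`: C1 and C4 are joined in the first, and O2 sits with H1 in the second. C4-C1 forms and O2-H1 forms, while C1-H1 breaks and C4-O2 breaks. The atoms C4, C1, H1 and O2 make up a ring of four atoms at the transition state.

From these structures the forecaster reasoned that C4 would be the nucleophilic end of the enol (a mistake, as the hydroxyl group makes the methylene end the nucleophilic one) and C1 the electrophilic end of the polar imine. On that basis the forecaster expected C4-C1 to begin forming before O2-H1, as in a nucleophilic addition. H1 should then slide to O2 and C4-O2 should let go, with the hydroxyl group leaving as water. The path was thought to run in two stages, one carried by the new carbon-carbon contact and one by hydrogen transfer and loss of water. The forecaster reasoned that two strong bonds would have to give way by the saddle point, so the transition state should lie late. The forecaster judged the tight ring of four atoms a poor arrangement for moving a hydrogen, and it expected the barrier to pay for that.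

Now to the calculation. Throughout, energies are given in electronic energy at B3LYP-D3(BJ)/def2-SVP in the gas phase, unless something else is named, and a barrier is counted from the complex of the two partners. In addition, by bond order is meant the Wiberg bond order in the IAO basis, by charge the IAO charge.

The atoms to look at are C4 and C1, joined by the new carbon-carbon bond. At 23% of the stretch of the path in which the bonds change the electronic energy at B3LYP-D3(BJ)/def2-SVP in the gas phase is 53.2 kcal/mol above the complex of the two partners, with C4-C1 at 1.93 Å (bond order 0.30), O2-H1 at 1.73 Å (0.04), C1-H1 at 1.08 Å (0.83), C4-O2 at 1.44 Å (0.97).

Where does the transition state lie? The transition state lies at 51% of the stretch of the path in which the bonds change. The blind forecast that the transition state would be late does not hold: the four forming and breaking bonds have made 52% of their change in bond order at the transition state, on average: by that measure (under 40% early, over 60% late) it is central; where it lies on the way, in per cent of the stretch, is another measure.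

How high is that saddle point? The calculation gives a 92.4 kcal/mol barrier in electronic energy above the complex of the two partners at ωB97M-V/def2-TZVP//B3LYP-D3(BJ)/def2-SVP in the gas phase. Beside it stands an 87.3 kcal/mol barrier in electronic energy above the complex of the two partners at B3LYP-D3(BJ)/def2-SVP in the gas phase. On this height, the blind forecast of 55.0 kcal/mol for the barrier in electronic energy above the complex of the two partners at B3LYP-D3(BJ)/def2-SVP in the gas phase lies 32.3 kcal/mol under the calculated value.

Do the four bonds change together or one after the other? Along the path C4-O2 lags behind C4-C1. At C4, C4-C1 is half changed at 41% of the stretch of the path in which the bonds change, and C4-O2 is half changed at 62% of that stretch. Regarding the shape of the path, the blind forecast that the path would run in two stages does not hold: along the path the bonds change in one stage. The forecast that C4-C1 would change before O2-H1 along the path has the numbers leaning for it: they put C4-C1 ahead early on the path, though not by enough on every measure for a firm call.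

The atoms to look at next are O2 and H1, joined by the new oxygen-hydrogen bond. At 97% of the stretch of the path in which the bonds change the electronic energy at B3LYP-D3(BJ)/def2-SVP in the gas phase is 27.9 kcal/mol above the complex of the two partners, with C4-C1 at 1.50 Å (bond order 1.04), O2-H1 at 0.97 Å (0.86), C1-H1 at 2.29 Å (0.01), C4-O2 at 1.93 Å (0.18).

The point at 97% of that stretch is not the path's end: its energy stands 37.5 kcal/mol above the minimum at the product end of the path. The computed step has a -9.6 kcal/mol reaction energy in electronic energy between the minima at the two ends of the path at B3LYP-D3(BJ)/def2-SVP in the gas phase.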